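`CC[C:1](=O)[O:8]/[C:2](C)=[N:5]/C(F)F>>CC[C:1](=O)[N:5](C(F)F)[C:2](C)=[O:8]`

`CC[C:1](=O)[O:8]/[C:2](C)=[N:5]/c1ccco1>>CC[C:1](=O)[N:5](c1ccco1)[C:2](C)=[O:8]`

The pair shown is made of two reactions of a single class: each time, from left to right as drawn, a Mumm rearrangement.

The one change between the two structures is the group on N5: the difluoromethyl member carries there a carbon with two fluorines and one hydrogen, the 2-furyl member a five-membered ring of four carbons and one oxygen, joined to N5 through the ring carbon next to the ring oxygen. On the left-hand side of each reaction stands an open chain: the propanoyl carbonyl carbon C1 is bonded to O8, O8 to C2, and C2, which also bears a methyl group, is double-bonded to N5. On the right-hand side C1 and C2 are both carbonyl carbons, each bonded to N5, and N5 has three single bonds. The bond changes are the same for both members. The N5-C1 bond forms. The O8-C1 bond breaks. C2-N5 drops to a single bond. C2-O8 rises to a double bond. The varied group sits on N5 on both sides of each reaction, directly on an atom whose bonds change. On the left-hand side N5 links it to C2 alone; on the right-hand side N5 links it to C1 as well.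

Which member has the lower, that is the more negative, reaction energy is said only for differences above 1.0 kcal/mol; what is compared throughout is the electronic reaction energy at B3LYP-D3(BJ)/def2-SVP; both reaction energies are defined alike: the difference between the reactant and the product, each at its lowest located minimum, with the left-hand side subtracted; reactants and products keep their gas-phase structures, and the solvent model is applied to these in a single-point calculation.

Taken in the gas phase, the reaction energy is -17.0 kcal/mol in the difluoromethyl member's case and -12.2 kcal/mol in the 2-furyl member's: a difference of 4.8 kcal/mol, and the difluoromethyl member lies lower.

The reaction energies in a conductor-like polarizable continuum model of acetonitrile are -16.4 kcal/mol (the difluoromethyl member) and -12.9 kcal/mol (the 2-furyl member): the difluoromethyl member is lower in reaction energy by 3.5 kcal/mol.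

The 2-furyl member's reaction energy less the difluoromethyl member's equals the energy of an exchange on paper, in which the 2-furyl member's reaction runs forwards and the difluoromethyl member's backwards.

Between the gas phase and the conductor-like model of acetonitrile the shifts in reaction energy are +0.6 kcal/mol for the difluoromethyl member, -0.7 kcal/mol for the 2-furyl member; the difference was +4.8 kcal/mol and becomes +3.5 kcal/mol: a change of 1.3 kcal/mol.

From 117 reactions of this class 141 pairs were formed and counted: 0.7 kcal/mol is the median size of a difference's change, 0.9 kcal/mol that of a reaction energy's shift; in eight pairs out of ten the change is 1.1 kcal/mol or less; ranking is possible in the gas phase for 100 pairs: in the conductor-like model of acetonitrile the ranking comes out the same in 96, opposite in none, too close to call in 4; this pair was itself counted for the class.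

Looking ahead to the next pair of this class, estimate the difference in the conductor-like model of acetonitrile by the one in the gas phase; eight times out of ten the two lie within 1.1 kcal/mol; in 96 of the 100 ranked pairs the lower member stays the same; for a single reaction energy the median shift is 0.9 kcal/mol: above a difference's 0.7 kcal/mol, yet under twice that; the counts compare one setting with the other and give no verdict on the continuum model.

Carried over unchanged, this pair's difference would be off by 1.3 kcal/mol, outside the 1.1 kcal/mol allowed; the ranking is the same both times: the difluoromethyl member lies lower in the gas phase and in the conductor-like model of acetonitrile.

How often such an estimate holds was counted on some computed cases of the class; for further cases it may hold less often.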